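`C[c:10]1[n:2][n:5][cH:4][n:3][n:6]1.CS(=O)(=O)/[CH:1]=[CH:11]/C>>CS(=O)(=O)[C@@H:1]1[C@:10]2(C)[N:2]=[N:5][C@@H:4]([N:3]=[N:6]2)[C@H:11]1C`

`C[c:10]1[n:2][n:5][cH:4][n:3][n:6]1.C/[CH:1]=[CH:11]/C>>C[C@@:10]12[N:2]=[N:5][C@@H:4]([N:3]=[N:6]1)[C@@H:11](C)[C@@H:1]2C`

One class holds both reactions shown: taken from left to right as drawn, either one is a Diels-Alder reaction of an azine with an alkene or allene.

The single change between the two structures is the group on C1: a methylsulfonyl group in the methylsulfonyl member, a methyl group in the methyl member. On the left-hand side of each reaction stand two molecules. Both members share one of them, a six-membered ring of four nitrogen atoms and two carbon atoms, in the ring order C10, N2, N5, C4, N3, N6, with a methyl group on C10 and a hydrogen on C4. The other is an alkene with the double bond C1-C11 and a methyl group on C11. On the right-hand side of each reaction stands one molecule, a bicycle with C10 and C4 as bridgeheads, joined by three two-atom bridges: N2-N5, N6-N3 and C1-C11. Two bonds form, C10-C1 and C4-C11, and neither has a counterpart on the left-hand side. The ring bonds C10-N2, C10-N6, C4-N3 and C4-N5 drop to single bonds, N2-N5 and N6-N3 rise to double bonds, and C1-C11 drops to a single bond. In both members and on both sides, the changed group sits directly on C1, an atom of the new bond C10-C1.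

The four numbers rest on the structures optimised at B3LYP-D3(BJ)/def2-SVP, on which the harmonic frequencies are computed at the same level; which member has the lower, that is the more negative, reaction energy is said only for differences above 1.0 kcal/mol; either member's reaction energy is a difference between the separate, relaxed molecules of the two sides: right-hand side less left-hand side; the reaction energies compared come from the single level B3LYP-D3(BJ)/def2-SVP, for the gas phase; in the zero-point-corrected energy each molecule's electronic energy is raised by the zero-point energy of its harmonic vibrations.

Taken in electronic energy, the reaction energy is -24.2 kcal/mol in the methylsulfonyl member's case and -21.5 kcal/mol in the methyl member's; the methylsulfonyl member's reaction energy is the lower of the two, by 2.7 kcal/mol.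

In the zero-point-corrected energy the reaction energy of the methylsulfonyl member is -19.7 kcal/mol and that of the methyl member -16.6 kcal/mol: a difference of 3.1 kcal/mol, and the methylsulfonyl member lies lower.

Subtracting the methylsulfonyl member's reaction energy from the methyl member's gives the energy of a formal exchange: the methyl member's reaction forwards, the methylsulfonyl member's backwards.

The methylsulfonyl member's reaction energy shifts by +4.5 kcal/mol between electronic energy and the zero-point-corrected energy; the methyl member's shifts by +4.9 kcal/mol; the difference was +2.7 kcal/mol and becomes +3.1 kcal/mol: a change of 0.4 kcal/mol.

In this class, where 319 pairs of 277 reactions are counted, 0.3 kcal/mol is the median size of a difference's change, 4.3 kcal/mol that of a reaction energy's shift; in eight pairs out of ten the change is 0.6 kcal/mol or less; ranking is possible in electronic energy for 233 pairs: in the zero-point-corrected energy the ranking comes out the same in 214, opposite in none, too close to call in 19; this pair was itself counted for the class.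

For a pair of the class that was not counted, carry the difference in electronic energy over unchanged; eight times out of ten the difference in the zero-point-corrected energy lies within 0.6 kcal/mol of that; of the 233 ranked pairs the ranking survives in 214; for a single reaction energy the median shift is 4.3 kcal/mol: at least twice a difference's 0.3 kcal/mol; the counts compare one setting with the other and give no verdict on the harmonic treatment.

For this pair the rule is off by 0.4 kcal/mol, a miss within the 0.6 kcal/mol that covers eight pairs in ten; the ranking is the same both times: the methylsulfonyl member lies lower in electronic energy and in the zero-point-corrected energy.

How often such an estimate holds was counted on some computed cases of the class; for further cases it may hold less often.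

On the same geometries the more reliable ωB97M-V/def2-TZVP gives electronic reaction energies of -24.0 kcal/mol for the methylsulfonyl member and -25.3 kcal/mol for the methyl member. By those values the methyl member has the lower reaction energy, the reverse of the order found above. With zero-point energy, by the same corrections as above, they become -19.5 kcal/mol for the methylsulfonyl member and -20.4 kcal/mol for the methyl member, so there the two reaction energies are too close to rank.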